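The forecaster thought first of a three-atom dipole adding across an alkene, and it expected the five-membered ring to close through one transition state. Before going on I pin down the names: partner A is `[CH2-:4][N+:5]#[C:2]C`, which bears C2, C4 and N5, and partner B is `[CH2:8]=[CH:3]C(N)=O`, which bears C3 and C8. As drawn, the reaction is `C[C:2]#[N+:5][CH2-:4].NC(=O)[CH:3]=[CH2:8]>>C[C:2]1=[N:5][CH2:4][CH2:8][C@@H:3]1C(N)=O`. C2 carries the methyl group, C4 is the methylene end with the formal negative charge, C3 carries the amide group and C8 is the unsubstituted alkene end. C2-C3 forms and C4-C8 forms, and the product `CC1=NCC[C@@H]1C(N)=O` is a five-membered ring.

Now the forecast, in short. The forecaster reasoned that C4 would be the nucleophilic end of the dipole (probably a mistake, since in a simple nitrile ylide that end is usually the nitrile carbon, here C2) and that C8 would be the electrophilic end of the alkene. It reasoned that the strong frontier interaction should therefore run along C4-C8, so that this contact should be the tighter of the two at the saddle point. The forecaster thought that C2-C3 would rest on a weaker interaction, and it expected that distance to stay the longer one. On the energy side, the forecaster assumed a very reactive dipole with a small frontier gap, and it expected the dipole to need only some bending at nitrogen. From that it guessed a low barrier above the complex of the two partners. With both new bonds still long and the alkene expected to keep its shape, the forecaster concluded that the transition state should be early.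

On to the optimised saddle point, which has the amide carbonyl group s-trans to the reacting C3-C8 double bond, starting with geometry. Between the methyl-bearing carbon and the amide-bearing carbon the structure has C2-C3 measuring 2.49 Å at the transition state. The forecast of 2.55 Å for C2-C3 is 0.06 Å longer than the calculated value and counts as a hit. The other contact comes out as C4-C8 measuring 2.58 Å. For this bond, the forecast of 2.15 Å for C4-C8 is 0.43 Å shorter than the calculated value. By these distances, the guess that C4-C8 would be the tighter contact does not hold.

Next question: how far has the bonding come? A note on definitions: the bond orders are of Wiberg's kind, in the IAO basis and the charges are IAO charges, at B3LYP-D3(BJ)/def2-SVP. In these terms, C2-C3 stands at 15% of its change in bond order at the transition state, and C4-C8 stands at 22% of its change in bond order. As an overall figure, the two forming bonds have made 19% of their change in bond order on average. Regarding the place of the saddle point on the path, the blind forecast that the transition state would be early holds: this is an early transition state.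

The charge flow between the fragments goes one way: partner A has given up 0.18 e of charge at the transition state.

Finally the energies. Convention for my notes: unless something else is named, an energy here is an electronic energy at M06-2X/def2-TZVP on geometries from B3LYP-D3(BJ)/def2-SVP in the gas phase, and a barrier is counted from the complex of the two partners. The whole ring closure comes with a reaction energy of -71.4 kcal/mol in electronic energy between the minima at the two ends of the path at M06-2X/def2-TZVP//B3LYP-D3(BJ)/def2-SVP in the gas phase. The climb to the saddle point is a barrier in electronic energy above the complex of the two partners at M06-2X/def2-TZVP//B3LYP-D3(BJ)/def2-SVP in the gas phase that comes to 3.1 kcal/mol. On the height, the blind forecast of 9.5 kcal/mol for the barrier in electronic energy above the complex of the two partners at M06-2X/def2-TZVP//B3LYP-D3(BJ)/def2-SVP in the gas phase lies 6.4 kcal/mol over the calculated value.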